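In the diene `CC(=O)O/[CH:4]=[CH:3]/[CH:5]=[CH2:7]` an acetoxy group sits on the terminal carbon C4, while the other terminus, C7, is an unsubstituted methylene end. In the alkene `NC(=O)[CH:6]=[CH2:8]` the primary amide group sits on C6, and C8 is again a plain methylene end. The product `CC(=O)O[C@H:4]1[CH:3]=[CH:5][CH2:7][CH2:8][C@H:6]1C(N)=O` is a six-membered carbocycle in which the acetoxy-bearing carbon and the amide-bearing carbon are neighbours. Reading the two sides against each other, C7-C8 forms and C4-C6 forms. C7-C5, C3-C4 and C8-C6 each drop to a single bond, and C5-C3 rises to a double bond. No atom leaves. At the transition state the reacting atoms make a ring of six, the diene is s-cis, and the approach is endo.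

From the structures alone, the forecaster reasoned that an addition which exchanges two pi bonds for two sigma bonds should release a good deal of electronic energy. For the barrier, the forecaster argued that the ester oxygen would push electron density into the diene, and that the amide group would pull density out of the alkene. It reasoned that this pairing should bring the frontier orbitals of the two partners closer in energy, so that the barrier should lie somewhat below that of the unsubstituted parent pair.

A convention is needed before any energy can be quoted: the level is ωB97M-V/def2-TZVP//B3LYP-D3(BJ)/def2-SVP in the gas phase and the energies are given in electronic energy, unless something else is named; a barrier is counted from the separated molecules. For the saddle point the calculation finds a barrier in electronic energy above the separated molecules at ωB97M-V/def2-TZVP//B3LYP-D3(BJ)/def2-SVP in the gas phase that comes to 14.0 kcal/mol. On this quantity, the blind forecast of 21.0 kcal/mol for the barrier in electronic energy above the separated molecules at ωB97M-V/def2-TZVP//B3LYP-D3(BJ)/def2-SVP in the gas phase came out 7.0 kcal/mol too high. The product side is described by a reaction energy of -46.9 kcal/mol in electronic energy between the separate, relaxed molecules of the two sides at ωB97M-V/def2-TZVP//B3LYP-D3(BJ)/def2-SVP in the gas phase. The blind forecast of -39.0 kcal/mol for the reaction energy in electronic energy between the separate, relaxed molecules of the two sides at ωB97M-V/def2-TZVP//B3LYP-D3(BJ)/def2-SVP in the gas phase came out 7.9 kcal/mol too high.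

The same saddle point can be quoted in other kinds of energy, and the case illustrates what each step of the ladder does. As for the vibrational ground level, going from electronic energy to electronic energy with zero-point energy at B3LYP-D3(BJ)/def2-SVP in the gas phase raises the barrier, counted from the separated molecules, by 2.4 kcal/mol. With thermal terms included, the result is a barrier in enthalpy above the separated molecules at ωB97M-V/def2-TZVP//B3LYP-D3(BJ)/def2-SVP in the gas phase that comes to 15.2 kcal/mol. The free energy of activation is the difference in Gibbs energy between the transition state and its reference, that is, the enthalpy difference with the entropy difference times the temperature taken off, at a stated standard state. In the plain harmonic treatment, going from electronic energy to free energy (harmonic, 1 atm) at B3LYP-D3(BJ)/def2-SVP in the gas phase raises the barrier, counted from the separated molecules, by 16.8 kcal/mol. The choice of standard state also enters, and at the molar one the computed value is a barrier in free energy (harmonic, 1 M) above the separated molecules at ωB97M-V/def2-TZVP//B3LYP-D3(BJ)/def2-SVP in the gas phase that comes to 28.9 kcal/mol. When the low-frequency vibrations are handled separately, the optimised structures yield a barrier in free energy (low modes after Grimme, 1 atm) above the separated molecules at ωB97M-V/def2-TZVP//B3LYP-D3(BJ)/def2-SVP in the gas phase that comes to 31.0 kcal/mol.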